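Bonds to make and break in `COC(=O)c1ccc([C:7](=[O:5])[SiH3:6])cc1>>COC(=O)c1ccc([C:7][O:5][SiH3:6])cc1`: Si6-O5 forms, Si6-C7 breaks. The step drawn here, read from left to right, is a 1,2-shift of silicon from carbon to oxygen in an acylsilane. The left-hand molecule is a benzene ring with two groups opposite each other, a methyl ester and an acyl group whose carbonyl carbon is C7. C7 is bonded straight to the ring, and its carbonyl oxygen is O5. Si6 is the silicon of a silyl group: three hydrogens on it, and on the left its fourth bond runs to C7. The right-hand molecule is an isomer of the left-hand one, a single neutral molecule again, built from the same atoms. O5 is now the bridge between C7 and Si6, with two single bonds. C7-O5 drops to a single bond. C7 has two neighbours on the right, no hydrogen and no formal charge, which makes the product a carbene as drawn. Worth noting the count at C7 for later: a carbonyl carbon with four bonds' worth of valence on the left, two single bonds on the right. The class is one in which one molecule becomes another; both reaction energies are taken between the reactant and the product, each at its lowest located minimum, the reactant side's energy being taken off the product side's; geometries, harmonic frequencies and energies are all computed at B3LYP-D3(BJ)/def2-SVP in the gas phase. In electronic energy the reaction energy is 33.1 kcal/mol, with zero-point energy 32.9 kcal/mol: this step's correction comes to -0.2 kcal/mol. The correction is a change in zero-point energy, the energy that every vibration keeps even at absolute zero: no molecule is gained or lost here, so the correction reflects stiffer or softer vibrations, not more or fewer of them. Class aside, over 14,077 computed steps in which one molecule becomes another, none larger than 26 non-hydrogen atoms, the median of the corrections is 0.0 kcal/mol and four in five fall between -0.9 kcal/mol and +1.8 kcal/mol; for any such step of a class not counted here the electronic reaction energy stands as the estimate; margin 1.8 kcal/mol. -0.7 kcal/mol is the median correction of 105 counted steps of this one class; four in five of them lie from -0.9 kcal/mol to -0.3 kcal/mol; this step lies over that range. For a further step of the class: take 0.7 kcal/mol off its electronic reaction energy to obtain the one with zero-point energy; margin 0.4 kcal/mol (how far that range reaches from its median); such a margin covers the correction alone and says nothing of how accurate either reaction energy is. On this step the coarser rule adds nothing: 33.1 kcal/mol against 32.9 kcal/mol computed, 0.2 kcal/mol apart, inside the coarser rule's margin of 1.8 kcal/mol. With the class's median instead, 33.1 kcal/mol less 0.7 kcal/mol makes 32.4 kcal/mol, 0.5 kcal/mol away from the computed 32.9 kcal/mol, outside the class's margin of 0.4 kcal/mol; of the two the rule by the count of molecules lands nearer.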